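What does exchanging one group on the aldehyde do to the barrier and to the transition state of its ring-forming addition to a chlorinated diene?

The single change is the group on the methylene carbon of the aldehyde: the dimethylcarbamoyl member starts from `CN(C)C(=O)CC=O`, the 4-bromophenyl member from `O=CCc1ccc(Br)cc1`. The partner in both is the diene `C=CC(=C)Cl`. The 4-bromophenyl reaction as drawn is `Cl[C:5]([CH:4]=[CH2:9])=[CH2:6].Brc1ccc(C[CH:7]=[O:3])cc1>>Cl[C:5]1=[CH:4][CH2:9][C@@H:7](Cc2ccc(Br)cc2)[O:3][CH2:6]1`, and the dimethylcarbamoyl reaction carries the same labels on its reacting atoms.

C9 and C6 are the two ends of the diene, C7 is the aldehyde carbon and O3 its oxygen. Two bonds form: C9-C7 and C6-O3. The ring that closes holds six atoms: C9, C4, C5, C6, O3 and C7. In the same step C7-O3 drops to a single bond, C4-C5 rises to a double bond, and C9-C4 and C5-C6 drop to single bonds. The chlorine stays on C5.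

Where does the change sit? The varied group is bonded to the methylene carbon, and that methylene carbon is bonded to C7, an atom that gains a bond. The group itself stands on no atom that gains or loses a bond, and O3 lies one bond beyond C7.

The open questions follow from this. How high is the barrier in each member? How far has C9-C7 come in each transition state, and how far has C6-O3? What charges do the reacting atoms carry?

The barrier comes first. The setting, unless another is named: electronic energy, ωB97M-V/def2-TZVP//B3LYP-D3(BJ)/def2-SVP, the gas phase, with a barrier measured from the separated molecules. In this pair, going from the dimethylcarbamoyl member to the 4-bromophenyl member lowers the barrier in electronic energy above the separated molecules at ωB97M-V/def2-TZVP//B3LYP-D3(BJ)/def2-SVP in the gas phase by 1.2 kcal/mol, from 25.9 kcal/mol to 24.7 kcal/mol.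

Now the transition state of each member, in which the reacting atoms form a ring of six atoms, endo in both. The charges are IAO charges and the bond orders are of Wiberg's kind, in the IAO basis, at B3LYP-D3(BJ)/def2-SVP. The inquiry opens at C9-C7, the new bond on the carbon that carries the methylene, and then passes to C6-O3 and to the charges on C9, C6, C7 and O3. The two members are about the same in the share of its change in bond order that C9-C7 has made, the share of its change in bond order that C6-O3 has made, the charge on C9, the charge on C6, the charge on C7 and the charge on O3, all at the transition state. Along the path of each member, the transition state is central in both members.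

Where does each step end? The reaction energy in electronic energy between the separate, relaxed molecules of the two sides at ωB97M-V/def2-TZVP//B3LYP-D3(BJ)/def2-SVP in the gas phase for the dimethylcarbamoyl member, -29.1 kcal/mol, and that for the 4-bromophenyl member, -29.8 kcal/mol, are about the same.

One comparison of barriers remains: the barrier in electronic energy above the separated molecules at B3LYP-D3(BJ)/def2-SVP in the gas phase for the 4-bromophenyl member, 17.7 kcal/mol, is lower than that for the dimethylcarbamoyl member, 20.3 kcal/mol.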